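`COC(=O)C[N:6]=[N+:1]=[N-:3].c1cc([C:5]#[CH:9])ccn1`

Two bonds have to be made, N6-C9 and N3-C5, and I write the step down as drawn: `COC(=O)C[N:6]=[N+:1]=[N-:3].c1cc([C:5]#[CH:9])ccn1>>COC(=O)C[n:6]1[n:1][n:3][c:5](-c2ccncc2)[cH:9]1`. None has to be broken outright in the drawing: N1 stays joined to N3, and C9 stays joined to C5.

I take the left side now. N6 carries a methylene group, and that methylene group carries the methyl ester. N1 is the middle nitrogen of the chain. N3 is the outer one. N6 and N3 are the two ends of the azide. Next comes the alkyne. C5 carries a pyridine ring, joined at the ring position opposite the ring nitrogen. C9 is the terminal carbon and carries one hydrogen.

Now I pair the atoms. N6 goes to C9. N3 goes to C5. N1 stays between N6 and N3. I check the hydrogen: C9 keeps it on the right side of the arrow. The methyl ester stays untouched in the drawing, and so does the pyridine ring. The product holds a five-membered ring of three nitrogens and two carbons, with the ester chain on one nitrogen and the pyridine ring on one carbon.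

The step drawn here, read from left to right, is a 1,3-dipolar cycloaddition of an azide to an alkyne. The path has a single stage.

I want numbers now, and I fix what they mean. By bond order is meant the Wiberg bond order in the IAO basis, by charge the IAO charge. Barriers are counted from the complex of the two partners; unless something else is named they are given in electronic energy, in the gas phase, at B3LYP-D3(BJ)/def2-SVP.

I keep my eye on two pairs of atoms from here on: N6 with C9, and N3 with C5. In the calculation, 3% into the stretch of the path in which the bonds change, the electronic energy at B3LYP-D3(BJ)/def2-SVP in the gas phase stands at 14.7 kcal/mol above the complex of the two partners; N6-C9 is 2.39 Å long (bond order 0.09), N3-C5 is 2.59 Å long (0.06).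

Where does the transition state lie? The transition state lies at 29% of the stretch of the path in which the bonds change.

How high does it stand? The calculation finds a barrier in electronic energy above the complex of the two partners at B3LYP-D3(BJ)/def2-SVP in the gas phase that comes to 20.4 kcal/mol. Right beside it I place a barrier in electronic energy above the complex of the two partners at ωB97M-V/def2-TZVP//B3LYP-D3(BJ)/def2-SVP in the gas phase that comes to 23.4 kcal/mol.

How far have the two forming bonds come there? The two forming bonds have made 22% of their change in bond order at the transition state, on average: by that measure (under 40% early, over 60% late) it is early; where it lies on the way, in per cent of the stretch, is another measure.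

I go back to my two pairs, N6 with C9 and N3 with C5. Along the computed path, 98% into the stretch of the path in which the bonds change, the electronic energy at B3LYP-D3(BJ)/def2-SVP in the gas phase stands at 50.5 kcal/mol below the complex of the two partners; N6-C9 is 1.41 Å long (bond order 1.20), N3-C5 is 1.44 Å long (1.22).

The point at 98% of that stretch is not the path's end: its energy stands 19.6 kcal/mol above the minimum at the product end of the path. The step carries a -70.1 kcal/mol reaction energy in electronic energy between the minima at the two ends of the path at B3LYP-D3(BJ)/def2-SVP in the gas phase.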